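Let us begin at the reactant end of the path, with the two partners side by side on the board and every bond still as drawn. We write the whole step out: `C=C[N:6]=[N+:7]=[N-:9].CC(C)/[CH:1]=[CH:4]/C>>C=C[N:6]1[N:7]=[N:9][C@@H:1](C(C)C)[C@@H:4]1C`. On the left we have `C=C[N:6]=[N+:7]=[N-:9]`, a chain of three nitrogens, N6, N7 and N9, with a vinyl group on N6. N7 bears the formal positive charge and N9 the formal negative one. Next to it stands `CC(C)/[CH:1]=[CH:4]/C`, whose double bond joins C1, which carries the isopropyl group, to C4, which carries the methyl group. At this end of the path nothing joins N6 to C4, and nothing joins N9 to C1.

The step drawn here, read from left to right, is a 1,3-dipolar cycloaddition of an azide to an alkene.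

Now we read the bonds off the drawing, one at a time. Two bonds form, N6-C4 and N9-C1. These tie the two ends of the nitrogen chain to the two carbons of the alkene, so a ring closes, and it holds five atoms: N6, N7, N9, C1 and C4. In the drawing, C4-C1 drops to a single bond, and N6-N7 drops to a single bond as well. The vinyl group stays on N6, the isopropyl group on C1 and the methyl group on C4. The right-hand side of the drawing carries neither of the two formal charges.

We agree on two conventions. For the bonds, the bond orders are of Wiberg's kind, in the IAO basis. For the energies, unless something else is named, barriers are counted from the complex of the two partners and given in electronic energy, in the gas phase, at B3LYP-D3(BJ)/def2-SVP.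

Let us put our eye on the pair N6 and C4 and the pair N9 and C1. Here, once 26% of the stretch of the path in which the bonds change lies behind, the electronic energy at B3LYP-D3(BJ)/def2-SVP in the gas phase has come to 17.3 kcal/mol above the complex of the two partners; N6-C4 measures 2.35 Å (bond order 0.15), N9-C1 measures 2.36 Å (0.18).

How high is the pass between the two ends of the path? The calculation gives a barrier of 19.5 kcal/mol at B3LYP-D3(BJ)/def2-SVP in the gas phase, in electronic energy, above the complex of the two partners. Right beside it we write a barrier of 24.9 kcal/mol at ωB97M-V/def2-TZVP//B3LYP-D3(BJ)/def2-SVP in the gas phase, in electronic energy, above the complex of the two partners.

Where does the transition state lie? 42% of the stretch of the path in which the bonds change lies before the transition state.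

And judged by the bonds, does that transition state count as early or late? Early or late is judged here by the bond orders: on average the two forming bonds have come 33% of their way at the transition state (early under 40%, late over 60%), which makes it early; the place on the way, in per cent of the stretch, is a second measure.

We write one plain statement under the sketch of the path: the path has a single stage.

Now we return to N6 with C4 and to N9 with C1, beyond the transition state. There, once 77% of the stretch of the path in which the bonds change lies behind, the electronic energy at B3LYP-D3(BJ)/def2-SVP in the gas phase has come to 4.5 kcal/mol above the complex of the two partners; N6-C4 measures 1.84 Å (bond order 0.70), N9-C1 measures 1.75 Å (0.80).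

From the point at 77% of that stretch the energy has 28.8 kcal/mol yet to fall to the minimum at the product end of the path. The step as a whole comes out with a reaction energy of -24.3 kcal/mol at B3LYP-D3(BJ)/def2-SVP in the gas phase, in electronic energy, between the minima at the two ends of the path.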